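Reading a drawing, I look at the substituents on the reacting chain, and here there are two to note, a phenoxy group and a methyl group, in `C[N+:6]([CH-:1][C:7](Oc1ccccc1)=[CH2:5])=[CH2:2]>>C[N:6]1[CH:1]=[C:7](Oc2ccccc2)[CH2:5][CH2:2]1`. The step drawn here, read from left to right, is a 1,5-electrocyclisation of a C-vinyl azomethine ylide.

The phenoxy group sits through its oxygen on C7, and the methyl group sits on N6. Neither of them stands on a chain end. N6 carries the formal positive charge and has three neighbours: the methyl carbon, C1 by a single bond, and C2 by a double bond. C2 is a plain methylene end with two hydrogens and nothing else on it. C1 lies next to N6, carries the formal negative charge and bears one hydrogen. Its other neighbour is C7, joined by a single bond as drawn. C7 has a double bond to C5, and C5 is the second methylene end, again with two hydrogens. That gives an open chain of five atoms, C2, N6, C1, C7, C5, with a methylene carbon at each end. The one ring in the reactant is the benzene ring of the phenoxy group.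

One bond forms in this step: C2-C5, between the two methylene ends. No bond breaks. N6-C2 drops to a single bond, C7-C5 drops to a single bond, and C1-C7 rises to a double bond. The product is a neutral five-membered ring of one nitrogen and four carbons, with the phenoxy group on the ring double bond at C7, a hydrogen on C1, and the formal charges gone from N6 and C1.

Both barriers are electronic energies in the gas phase, counted from the reactant at its lowest located minimum, on geometries from B3LYP-D3(BJ)/def2-SVP. -0.5 kcal/mol: by so much this step's barrier moves from B3LYP-D3(BJ)/def2-SVP, 11.9 kcal/mol, to ωB97M-V/def2-TZVP, 11.4 kcal/mol. For that change the class's median is -1.6 kcal/mol over 93 steps computed alike; eight of ten lie between -1.9 kcal/mol and -0.6 kcal/mol; this step lies over the upper end of that span. A next step of this class computed alike: its barrier at B3LYP-D3(BJ)/def2-SVP plus the class's median, give or take 1.0 kcal/mol, is what to expect at ωB97M-V/def2-TZVP: it held in eight of ten or more of these steps. On this step itself 11.9 kcal/mol with the median added gives 10.3 kcal/mol, 1.1 kcal/mol from the 11.4 kcal/mol at ωB97M-V/def2-TZVP: outside that allowance; taken as it is, the barrier at B3LYP-D3(BJ)/def2-SVP misses that at ωB97M-V/def2-TZVP by 0.5 kcal/mol; this step is itself among the 93 steps counted.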